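Student: When somebody quotes the barrier for this hydrogen shift, which number do they mean?

Tutor: Let us begin with the molecule as drawn, `NC(=O)[C@H:3]1[CH:2]=[CH:6][CH:4]=[CH:5]1`. It is a five-membered carbon ring. C3 is the one saturated ring carbon, and it carries two things besides its ring neighbours: the hydrogen H3 and the primary amide group. On either side of C3 sit C2 and C5, each of them the end of a double bond, and C6 and C4 complete the ring between them. The product is `NC(=O)[C:3]1=[CH:2][CH:6]=[CH:4][CH2:5]1`. Here the former H3 stands on C5, the neighbour of the carbon it left, and the amide-bearing C3 has become part of the diene.

Reading the two drawings against each other gives the list of changes. H3-C3 breaks and H3-C5 forms. C3-C2 rises to a double bond, and C2-C6 drops to a single bond. C6-C4 rises to a double bond, and C4-C5 drops to a single bond. All of this belongs to the same step, through a saddle point in which the amide carbonyl group is s-trans to the forming C3-C2 double bond.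

Now your question splits into several. How high is the saddle point? From which starting point is that height counted? And what does the same geometry give when the energy is evaluated by another method?

A number means something only once its convention is fixed. For our talk, what follows is electronic energy at ωB97M-V/def2-TZVP on geometries from B3LYP-D3(BJ)/def2-SVP in the gas phase wherever nothing else is named, with each barrier counted from the reactant at its lowest located minimum.

Under that convention the calculation finds a barrier of 23.5 kcal/mol in electronic energy above the reactant at its lowest located minimum at ωB97M-V/def2-TZVP//B3LYP-D3(BJ)/def2-SVP in the gas phase.

The step involves one molecule alone. A second starting point remains: the minimum that the path itself reaches when it is traced back from the saddle point. Counted from there, the climb comes out as a barrier of 23.5 kcal/mol in electronic energy above the minimum at the reactant end of the path at ωB97M-V/def2-TZVP//B3LYP-D3(BJ)/def2-SVP in the gas phase.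

Next comes the method. The geometries stay as they are and only the energy is taken anew. Set side by side, the barrier in electronic energy above the reactant at its lowest located minimum in the gas phase, always with the saddle point and the minima on both sides as optimised at B3LYP-D3(BJ)/def2-SVP, comes to 22.7 kcal/mol at B3LYP-D3(BJ)/def2-SVP, 22.9 kcal/mol at M06-2X/6-311+G(d,p), 22.3 kcal/mol at M06-2X/def2-TZVP, 22.4 kcal/mol at ωB97X-D/def2-SVP and 23.5 kcal/mol at ωB97M-V/def2-TZVP.

What is each shift against the level that supplied the geometry? For one of the functionals with its Pople-type basis, going from B3LYP-D3(BJ)/def2-SVP to M06-2X/6-311+G(d,p)//B3LYP-D3(BJ)/def2-SVP, in electronic energy in the gas phase, moves the barrier, counted from the reactant at its lowest located minimum, by 0.1 kcal/mol, which counts as about the same. With the other basis, going from B3LYP-D3(BJ)/def2-SVP to M06-2X/def2-TZVP//B3LYP-D3(BJ)/def2-SVP, in electronic energy in the gas phase, moves the barrier, counted from the reactant at its lowest located minimum, by 0.4 kcal/mol, which counts as about the same. And for the remaining case, going from B3LYP-D3(BJ)/def2-SVP to ωB97X-D/def2-SVP//B3LYP-D3(BJ)/def2-SVP, in electronic energy in the gas phase, moves the barrier, counted from the reactant at its lowest located minimum, by 0.4 kcal/mol, which counts as about the same.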